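The bonds to be made and broken can be read from `c1csc([C:1]#[N+:8][O-:3])c1.O=C/[CH:9]=[CH:4]/c1ccco1>>O=C[C@H:9]1[O:3][N:8]=[C:1](c2cccs2)[C@@H:4]1c1ccco1`. C1-C4 forms between the carbon that carries the thiophene ring and the carbon that carries the furan ring. O3-C9 forms between the oxygen on N8 and the carbon that carries the aldehyde group. No bond is drawn as breaking outright. C4-C9 drops to a single bond, and C1-N8, drawn triple on the left, is drawn double on the right. O3 stays on N8, the ring that closes runs through C1, C4, C9, O3 and N8, and the formal charges on N8 and O3 are gone in the product.

The step drawn here, read from left to right, is a 1,3-dipolar cycloaddition of a nitrile oxide to an alkene.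

What shape do the reacting atoms take on the way? At the transition state they form a ring of five atoms, and the shape is s-cis: the carbonyl group on C9 has its oxygen on the same side of its bond to C9 as the double bond C4-C9.

How high is that saddle point above the two molecules apart? One saddle point can carry several numbers, all of them correct. The convention comes ahead of the value: what follows is electronic energy at ωB97M-V/def2-TZVP on geometries from B3LYP-D3(BJ)/def2-SVP in the gas phase, with each barrier counted from the separated molecules, wherever nothing else is named. On that footing, the step has to pass a 12.4 kcal/mol barrier above the separated molecules, in electronic energy at ωB97M-V/def2-TZVP//B3LYP-D3(BJ)/def2-SVP in the gas phase.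

Does that number stay put when the method changes and the geometries stay? On the geometries optimised at B3LYP-D3(BJ)/def2-SVP, the saddle point's and those of the minima on both sides, the barrier in electronic energy above the separated molecules in the gas phase comes to 9.3 kcal/mol at B3LYP-D3(BJ)/def2-SVP, 14.1 kcal/mol at M06-2X/6-311+G(d,p), 17.5 kcal/mol at M06-2X/def2-TZVP and 12.4 kcal/mol at ωB97M-V/def2-TZVP. Taken one at a time, with B3LYP-D3(BJ)/def2-SVP as the reference, M06-2X/6-311+G(d,p)//B3LYP-D3(BJ)/def2-SVP gives a barrier, counted from the separated molecules, that is 4.8 kcal/mol higher, in electronic energy in the gas phase. In the same comparison, with B3LYP-D3(BJ)/def2-SVP as the reference, M06-2X/def2-TZVP//B3LYP-D3(BJ)/def2-SVP gives a barrier, counted from the separated molecules, that is 8.2 kcal/mol higher, in electronic energy in the gas phase.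

What does a surrounding medium do to the barrier? Four calculations address this. Going from the gas phase to a conductor-like polarizable continuum model of acetonitrile at B3LYP-D3(BJ)/def2-SVP, in electronic energy, raises the barrier, counted from the separated molecules, by 2.5 kcal/mol, and going from the gas phase to the SMD (solvation model based on density) continuum model of acetonitrile at B3LYP-D3(BJ)/def2-SVP, in electronic energy, raises the barrier, counted from the separated molecules, by 2.6 kcal/mol. For the other solvent, going from the gas phase to a conductor-like polarizable continuum model of toluene at B3LYP-D3(BJ)/def2-SVP, in electronic energy, raises the barrier, counted from the separated molecules, by 1.3 kcal/mol, and going from the gas phase to the SMD (solvation model based on density) continuum model of toluene at B3LYP-D3(BJ)/def2-SVP, in electronic energy, raises the barrier, counted from the separated molecules, by 2.5 kcal/mol.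

Where does the step lead, once both new bonds stand in the ring?

The step has a reaction energy of -37.2 kcal/mol between the minima at the two ends of the path, in electronic energy at ωB97M-V/def2-TZVP//B3LYP-D3(BJ)/def2-SVP in the gas phase.

The same step has a reaction energy of -23.8 kcal/mol between the minima at the two ends of the path, in electronic energy at B3LYP-D3(BJ)/def2-SVP in the gas phase.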